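Student: When someone quotes "the barrier" for this cycloaddition, which number do they mean?

Tutor: Let us begin with the structures as drawn. The diene `Br[C:7]([CH:2]=[CH2:6])=[CH2:3]` is a chain of four carbon atoms, C3, C7, C2 and C6. Bromine sits on the inner carbon C7, next to the methylene end C3, while the other methylene end, C6, is joined to C2, which bears only hydrogen. The partner `C[N:1]=[O:4]` has a methyl group on N1 and nothing on O4. In the product `C[N:1]1[CH2:3][C:7](Br)=[CH:2][CH2:6][O:4]1` a six-membered ring has closed. C3-N1 forms and C6-O4 forms. C7-C2 rises to a double bond, and C3-C7, C2-C6 and N1-O4 each drop to a single bond. At the saddle point the reacting atoms form a ring of six atoms, in the endo shape.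

The forecaster reasoned that the nitroso partner should react readily, since it thought the nitrogen-oxygen pi bond weak and its empty pi orbital low in energy. It expected the climb to consist mainly of bringing the diene into its reactive shape, with some distortion of the nitroso partner. The bromine was expected to help a little through polarization. The forecaster reasoned that two pi bonds would be traded for two sigma bonds, but that the weak nitrogen-oxygen single bond of the ring should leave the energy release below that of an all-carbon case.

Now a convention is needed: barriers are counted from the separated molecules; unless something else is named they are given in electronic energy, in the gas phase, at ωB97M-V/def2-TZVP//B3LYP-D3(BJ)/def2-SVP. Counted that way, the saddle point shows a barrier of 12.2 kcal/mol in electronic energy above the separated molecules at ωB97M-V/def2-TZVP//B3LYP-D3(BJ)/def2-SVP in the gas phase. On the height of the climb, the blind forecast of 12.0 kcal/mol for the barrier in electronic energy above the separated molecules at ωB97M-V/def2-TZVP//B3LYP-D3(BJ)/def2-SVP in the gas phase was 0.2 kcal/mol too low, which counts as a hit. The product side comes with a reaction energy of -36.2 kcal/mol in electronic energy between the separate, relaxed molecules of the two sides at ωB97M-V/def2-TZVP//B3LYP-D3(BJ)/def2-SVP in the gas phase. The blind forecast of -28.0 kcal/mol for the reaction energy in electronic energy between the separate, relaxed molecules of the two sides at ωB97M-V/def2-TZVP//B3LYP-D3(BJ)/def2-SVP in the gas phase was 8.2 kcal/mol too high.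

That is one number among several for the same saddle point. Take the kind of energy next. With the vibrational ground level included, the calculation finds a barrier of 14.5 kcal/mol in electronic energy with zero-point energy above the separated molecules at ωB97M-V/def2-TZVP//B3LYP-D3(BJ)/def2-SVP in the gas phase. The thermal terms then lead to a barrier of 13.7 kcal/mol in enthalpy above the separated molecules at ωB97M-V/def2-TZVP//B3LYP-D3(BJ)/def2-SVP in the gas phase. The free energy of activation is the difference in free energy between the saddle point and the chosen starting point, with enthalpy and entropy both counted at a given temperature and standard state. For this pair it comes out as a barrier of 27.2 kcal/mol in free energy (harmonic, 1 atm) above the separated molecules at ωB97M-V/def2-TZVP//B3LYP-D3(BJ)/def2-SVP in the gas phase. Treating the soft vibrations differently yields a barrier of 27.4 kcal/mol in free energy (low modes after Grimme, 1 atm) above the separated molecules at ωB97M-V/def2-TZVP//B3LYP-D3(BJ)/def2-SVP in the gas phase. Changing the standard state of that last value leaves a barrier of 25.5 kcal/mol in free energy (low modes after Grimme, 1 M) above the separated molecules at ωB97M-V/def2-TZVP//B3LYP-D3(BJ)/def2-SVP in the gas phase.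

The other choice is where the count begins. The two molecules can form a complex, and from there the same saddle point has a barrier of 13.8 kcal/mol in electronic energy above the complex of the two partners at ωB97M-V/def2-TZVP//B3LYP-D3(BJ)/def2-SVP in the gas phase.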